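The bonds to be made in `N#Cc1cccc([N:7]=[N+:6]=[N-:3])c1.C/[CH:9]=[CH:2]/CC#N>>C[C@@H:9]1[N:3]=[N:6][N:7](c2cccc(C#N)c2)[C@H:2]1CC#N` are N7-C2 and N3-C9. As drawn, from left to right, this step is a 1,3-dipolar cycloaddition of an azide to an alkene. N7 carries the benzene ring with its cyano group, C9 carries the methyl group, and C2 carries the cyanomethyl arm. C2-C9 drops to a single bond, and N7-N6 drops to a single bond. The product holds a five-membered ring of N7, N6, N3, C9 and C2.

At the saddle point the reacting atoms form a ring of five atoms. That saddle point and the minima on both sides were optimised at B3LYP-D3(BJ)/def2-SVP in the gas phase, and every other level named here is a single point on those geometries. Two things have to be known at the start. How high is the saddle point at the geometry's own level, and what is the reaction energy there? Then a sceptic asks what each other level gives for the same two quantities.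

What follows is electronic energy at B3LYP-D3(BJ)/def2-SVP in the gas phase, with each barrier counted from the separated molecules, wherever nothing else is named. For this step the calculation finds a barrier of 12.6 kcal/mol at B3LYP-D3(BJ)/def2-SVP in the gas phase, in electronic energy, above the separated molecules. Beside it stands a -28.8 kcal/mol reaction energy at B3LYP-D3(BJ)/def2-SVP in the gas phase, in electronic energy, between the separate, relaxed molecules of the two sides.

Is that barrier a property of the name of the level? Keep the basis set and take B3LYP/def2-SVP. The same structures now carry a barrier of 22.9 kcal/mol at B3LYP/def2-SVP//B3LYP-D3(BJ)/def2-SVP in the gas phase, in electronic energy, above the separated molecules. The reaction energy is now a -20.4 kcal/mol reaction energy at B3LYP/def2-SVP//B3LYP-D3(BJ)/def2-SVP in the gas phase, in electronic energy, between the separate, relaxed molecules of the two sides. How large is the shift? In electronic energy in the gas phase, the change from B3LYP-D3(BJ)/def2-SVP to B3LYP/def2-SVP//B3LYP-D3(BJ)/def2-SVP raises the barrier, counted from the separated molecules, by 10.3 kcal/mol.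

What does the other basis set give? The calculation has a barrier of 10.5 kcal/mol at B3LYP-D3(BJ)/6-31G(d)//B3LYP-D3(BJ)/def2-SVP in the gas phase, in electronic energy, above the separated molecules. With it comes a -30.8 kcal/mol reaction energy at B3LYP-D3(BJ)/6-31G(d)//B3LYP-D3(BJ)/def2-SVP in the gas phase, in electronic energy, between the separate, relaxed molecules of the two sides. And the shift? In electronic energy in the gas phase, the change from B3LYP-D3(BJ)/def2-SVP to B3LYP-D3(BJ)/6-31G(d)//B3LYP-D3(BJ)/def2-SVP lowers the barrier, counted from the separated molecules, by 2.1 kcal/mol.

The fourth combination remains to be checked. Here the saddle point stands at a barrier of 20.8 kcal/mol at B3LYP/6-31G(d)//B3LYP-D3(BJ)/def2-SVP in the gas phase, in electronic energy, above the separated molecules. The two sides are separated by a -22.4 kcal/mol reaction energy at B3LYP/6-31G(d)//B3LYP-D3(BJ)/def2-SVP in the gas phase, in electronic energy, between the separate, relaxed molecules of the two sides. What is the distance from the geometry's own level? In electronic energy in the gas phase, the change from B3LYP-D3(BJ)/def2-SVP to B3LYP/6-31G(d)//B3LYP-D3(BJ)/def2-SVP raises the barrier, counted from the separated molecules, by 8.2 kcal/mol.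

Now another name, on the first basis set. The calculation arrives at a barrier of 12.9 kcal/mol at PBE0-D3(BJ)/def2-SVP//B3LYP-D3(BJ)/def2-SVP in the gas phase, in electronic energy, above the separated molecules. Its partner is a -36.1 kcal/mol reaction energy at PBE0-D3(BJ)/def2-SVP//B3LYP-D3(BJ)/def2-SVP in the gas phase, in electronic energy, between the separate, relaxed molecules of the two sides. Is there a shift to speak of? In electronic energy in the gas phase, the change from B3LYP-D3(BJ)/def2-SVP to PBE0-D3(BJ)/def2-SVP//B3LYP-D3(BJ)/def2-SVP moves the barrier, counted from the separated molecules, by 0.3 kcal/mol: the two values count as about the same.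

One name is still open. The saddle point there has a barrier of 15.9 kcal/mol at M06-2X/6-31G(d)//B3LYP-D3(BJ)/def2-SVP in the gas phase, in electronic energy, above the separated molecules. The two sides show a -35.7 kcal/mol reaction energy at M06-2X/6-31G(d)//B3LYP-D3(BJ)/def2-SVP in the gas phase, in electronic energy, between the separate, relaxed molecules of the two sides. What does this make of the barrier? In electronic energy in the gas phase, the change from B3LYP-D3(BJ)/def2-SVP to M06-2X/6-31G(d)//B3LYP-D3(BJ)/def2-SVP raises the barrier, counted from the separated molecules, by 3.3 kcal/mol.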